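Let us start with what the forecaster could see, and what not. It had the two drawn structures, the list of bonds that change, the shape of the saddle point, and the question. It had no energy, no length and no bond order from any calculation.

Here is the reactant on the board, `C1CCC([C:2]([O:9][CH2:1][CH:5]=[CH2:8])=[CH2:3])C1`, and here the product, `C1CCC([C:2](=[O:9])[CH2:3][CH2:8][CH:5]=[CH2:1])C1`. A cyclopentyl ring hangs on C2. C2 carries a double bond to C3 and a single bond to O9. O9 is joined to the methylene C1, then comes C5, then the terminal methylene C8. In the product O9-C1 is broken. C3-C8 is the new bond. C2-O9 rises to a double bond and C1-C5 rises to a double bond. C3-C2 drops to a single bond and C5-C8 drops to a single bond. The reacting atoms form a ring of six atoms, and the arrangement we are asked about is the boat.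

Now the forecaster's line of thought. The forecaster reasoned that the boat should cost something over the chair, since it pictured eclipsing along the two partial bonds and a repulsion between the two pi fragments facing each other. It reasoned from a chair value for the unsubstituted parent ether and expected the boat to stand above that. The forecaster thought that the cyclopentyl group on C2 would help the developing carbonyl a touch, and that the effect on the barrier should be slight. On the geometry, the forecaster expected the carbon-oxygen bond to give way ahead of the carbon-carbon closure, with oxygen supporting some positive character at C1. It would thus have O9-C1 clearly stretched and C3-C8 still long. On the position, the forecaster argued that a carbonyl replacing a carbon-carbon double bond should give a strong driving force. It judged that both changes would nevertheless be about midway, and it guessed a central transition state.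

We turn to the optimised saddle point, and we take the geometry before any energy. It carries a single imaginary frequency of 436i cm-1, and we ask which stretches move in that mode. C3-C8 makes up 49% of the stretching of the two forming and breaking bonds in the imaginary mode, and O9-C1 makes up 51% of the stretching of the two forming and breaking bonds in the imaginary mode.

The new carbon-carbon contact comes next on the board: the structure shows C3-C8 measuring 2.41 Å at the transition state. The forecast of 2.30 Å for C3-C8 was 0.11 Å too short, which counts as a hit. For scale, the finished bond is C3-C8 measuring 1.53 Å at the product end of the path.

Then the bond to oxygen. It begins as O9-C1 measuring 1.42 Å at the reactant end of the path, and at the saddle point we find O9-C1 measuring 1.94 Å at the transition state. Concerning this distance, the forecast of 1.95 Å for O9-C1 was 0.01 Å too long, which counts as a hit.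

How far along are the two bonds in electronic terms? A word on definitions: the charges are IAO charges and the bond orders are of Wiberg's kind, in the IAO basis, at B3LYP-D3(BJ)/def2-SVP. In the calculation C3-C8 has covered 30% of the way to its product bond order at the transition state, while O9-C1 has covered 56% of the way to its product bond order. We can also write that on average the two forming and breaking bonds stand at 43% of their change in bond order. As to where on the path the saddle point lies, the blind forecast that the transition state would be central holds: the saddle point is central.

What is left is the height of the climb. Our convention for energies: what follows is electronic energy with zero-point energy at ωB97M-V/def2-TZVP on geometries from B3LYP-D3(BJ)/def2-SVP in the gas phase wherever nothing else is named, with each barrier counted from the minimum at the reactant end of the path. Between the two ends we have a reaction energy in electronic energy with zero-point energy between the minima at the two ends of the path at ωB97M-V/def2-TZVP//B3LYP-D3(BJ)/def2-SVP in the gas phase that comes to -19.8 kcal/mol. For the boat saddle point the computed result is a barrier of 35.0 kcal/mol in electronic energy with zero-point energy above the minimum at the reactant end of the path at ωB97M-V/def2-TZVP//B3LYP-D3(BJ)/def2-SVP in the gas phase. The blind forecast of 35.0 kcal/mol for the barrier in electronic energy with zero-point energy above the minimum at the reactant end of the path at ωB97M-V/def2-TZVP//B3LYP-D3(BJ)/def2-SVP in the gas phase was exactly right, which counts as a hit.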